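The forecaster thought first of a ring that should open readily. I retell its reasoning before I look at any number.

The reactant is `CO[C@@:7]1(C)[CH-:3][N:6]1C(C)=[NH2+]`. I read a ring of three atoms: C7, C3 and N6. C3 carries a formal negative charge. N6 carries a carbon group that bears a positively charged nitrogen. C7 carries a methoxy group and a methyl group. The product is `CO/[C:7](C)=[CH:3]/[N:6]=C(\C)N`, an open chain drawn with no formal charges. Between the two pictures C7-N6 breaks. C7-C3 rises to a double bond, as does the bond from N6 to its carbon group, and that group's bond to the charged nitrogen drops to a single bond.

The forecaster reasoned that the lone pair on C3 would fold into the new double bond. It reasoned that the electrons of the breaking bond would go to N6, and that N6 would hand them on to cancel the positive charge next door. The forecaster argued that the methoxy group would support any positive character growing on C7. It thought the charged group on N6 would welcome the arriving pair. To the forecaster the bond was polarised toward breaking before any stretch. It expected the loss of the charges and the opening of the ring to release much energy. The forecaster concluded that the barrier should be small. It expected an early transition state with a moderately stretched C7-N6.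

Now the calculation. I begin with geometry. The saddle point shows C7-N6 measuring 1.68 Å at the transition state.

Next I ask what the electrons say, and I fix the terms: the bond orders are of Wiberg's kind, in the IAO basis and the charges are IAO charges, at B3LYP-D3(BJ)/def2-SVP on the data set's geometries. The calculation gives a C7-N6 bond order of 0.59 at the transition state and a C7-C3 bond order of 1.10. On the breaking bond: C7-N6 has made 32% of its change in bond order. For the charges the calculation gives C7 with a charge of 0.35 e and N6 with a charge of -0.15 e.

Now I need energies. One convention: what follows is electronic energy at B3LYP-D3/TZVP in the gas phase wherever nothing else is named, with each barrier counted from the reactant as the data set optimised it on its own. The RGD1 data set gives the energies, at B3LYP-D3/TZVP; ours, on the set's geometries, are the bond orders and charges, at B3LYP-D3(BJ)/def2-SVP; the set assigned the saddle point to this reaction with a trained classifier, and it reports no path followed from it at a DFT level.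

How high is the climb? The calculation gives a barrier in electronic energy at B3LYP-D3/TZVP in the gas phase (above the reactant as the data set optimised it on its own) that comes to 8.2 kcal/mol.

What lies between the two sides? The calculation gives a reaction energy in electronic energy at B3LYP-D3/TZVP in the gas phase (between the molecules of the two sides, each as the data set optimised it on its own) that comes to -63.4 kcal/mol.

And the way back? The calculation gives a 71.5 kcal/mol reverse barrier in electronic energy at B3LYP-D3/TZVP in the gas phase (above the product as the data set optimised it on its own).

Now the verdicts, one item at a time. On the barrier: the blind forecast of 6.0 kcal/mol for the barrier in electronic energy at B3LYP-D3/TZVP in the gas phase (above the reactant as the data set optimised it on its own) came out 2.2 kcal/mol too low. On the breaking bond: the blind forecast of 1.90 Å for C7-N6 at the transition state came out 0.22 Å too long. On the place of the saddle point: the blind forecast that the transition state would be early holds: the saddle point is early.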